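`N#CC[C:7]1=[CH:1][C@@H:8](c2ccccc2)[N:9]=[N:4][CH2:5]1>>N#CC[C:7](/[CH:1]=[CH:8]/c1ccccc1)=[CH2:5].[N:9]#[N:4]`

`CC(=O)[C:7]1=[CH:1][C@H:8](c2ccccc2)[N:9]=[N:4][CH2:5]1>>CC(=O)[C:7](/[CH:1]=[CH:8]/c1ccccc1)=[CH2:5].[N:9]#[N:4]`

As drawn, from left to right, either reaction is a retro-Diels-Alder loss of dinitrogen from a 3,6-dihydropyridazine to a diene.

Both the cyanomethyl member and the acetyl member start from a six-membered ring that holds two adjacent nitrogen atoms joined by a double bond and, across the ring, one carbon-carbon double bond. The ring runs through C7, C1, C8, N9, N4 and C5. C8 carries a phenyl group and one hydrogen, C1 carries one hydrogen, and C5 carries two hydrogens. N4-N9 is the nitrogen-nitrogen double bond, and C1-C7 is the carbon-carbon double bond. In both reactions two bonds break, C8-N9 and C5-N4, and no new bond joins atoms that were unbonded. C8-C1 rises to a double bond and C7-C5 rises to a double bond, while C1-C7 drops to a single bond. N4-N9 rises to a triple bond. The one group that is changed sits on C7: a cyanomethyl group, bound through its methylene carbon, in the cyanomethyl member, and an acetyl group, bound through its carbonyl carbon, in the acetyl member. C7 is a ring atom at the end of neither breaking bond, and it stands next to C5, which is an end of C5-N4. N4 and N9 leave as dinitrogen. The other product in each member is an open-chain diene, C5, C7, C1, C8, with C5 as a terminal methylene, the phenyl group on C8 and the changed group on C7.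

Two barriers that lie 1.0 kcal/mol or less apart count as too close to call; the energies in both media rest on the geometries optimised in the gas phase; both members' barriers are counted from the reactant at its lowest located minimum; every barrier below is an electronic energy at B3LYP-D3(BJ)/def2-SVP.

In the gas phase the barrier is 7.5 kcal/mol for the cyanomethyl member and 4.7 kcal/mol for the acetyl member, a gap of 2.8 kcal/mol with the acetyl member as the lower.

In a conductor-like polarizable continuum model of acetonitrile, the cyanomethyl member has a barrier of 7.9 kcal/mol and the acetyl member one of 4.8 kcal/mol; the gap is 3.1 kcal/mol, and the lower barrier is the acetyl member's.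

The cyanomethyl member's barrier moves by +0.4 kcal/mol from the gas phase to the conductor-like model of acetonitrile, the acetyl member's by +0.1 kcal/mol: the gap (the acetyl member's barrier less the cyanomethyl member's) goes from -2.8 kcal/mol to -3.1 kcal/mol and so moves by 0.3 kcal/mol.

Among 315 counted pairs that 253 reactions of the class form, 1.9 kcal/mol is the median size of a barrier's move and 0.4 kcal/mol that of a gap's; eight of ten gaps move by 0.8 kcal/mol or less; counted over the 144 pairs whose gap is called in the gas phase: the same order in the conductor-like model of acetonitrile in 124, the other order in 1, too close to call in 19; this pair is among those counted.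

If a further pair of this class is in question, carry the gap over from the gas phase to the conductor-like model of acetonitrile unchanged and allow 0.8 kcal/mol, which covers eight cases of ten; the barriers themselves move at least twice as far: 1.9 kcal/mol in the median against 0.4 kcal/mol; the 0.8 kcal/mol comes from the spread of the gaps' moves and says nothing of the error of the continuum model.

Here the gap moves by 0.3 kcal/mol, which is within the allowance of 0.8 kcal/mol; the acetyl member has the lower barrier in the gas phase and in the conductor-like model of acetonitrile alike: the order holds.

How often such an estimate holds was counted on some computed cases of the class; for further cases it may hold less often.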